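The azide `CS(=O)(=O)[N:5]=[N+:2]=[N-:1]` carries a methylsulfonyl group on N5, N2 stands in the middle of the chain, and N1 at the far end bears no substituent. The alkene `CO[C:7](C)=[CH2:3]` has a methoxy group and a methyl group on C7, while C3 is an unsubstituted methylene end. Each end of the azide can meet either carbon of the alkene, and this gives two rival paths from the same pair of molecules.

The substituted carbon at substituted nitrogen path is drawn `CS(=O)(=O)[N:5]=[N+:2]=[N-:1].CO[C:7](C)=[CH2:3]>>CO[C@:7]1(C)[N:5](S(C)(=O)=O)[N:2]=[N:1][CH2:3]1`. Here N5-C7 and N1-C3 form, and the ring of `CO[C@@]1(C)CN=NN1S(C)(=O)=O` closes. In this ring the nitrogen that bears the sulfonyl group is bonded directly to the carbon that bears the methoxy and methyl groups.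

The substituted carbon at terminal nitrogen path is drawn `CS(=O)(=O)[N:5]=[N+:2]=[N-:1].CO[C:7](C)=[CH2:3]>>CO[C@:7]1(C)[N:1]=[N:2][N:5](S(C)(=O)=O)[CH2:3]1`. Here N5-C3 and N1-C7 form, and the ring of `CO[C@@:7]1(C)[CH2:3][N:5](S(C)(=O)=O)[N:2]=[N:1]1` closes. In this ring the sulfonyl-bearing nitrogen is bonded to the methylene carbon, and C7 is bonded to N1. On both paths two new bonds form, C7-C3 drops to a single bond and N5-N2 drops to a single bond. Both products hold a five-membered ring of three nitrogen atoms and two carbon atoms.

The forecaster reasoned that the sulfonyl group would make the azide electron-poor and that the methoxy group would make the alkene electron-rich. The forecaster argued that the methoxy group would push electron density onto C3, which should be the nucleophilic end. It reasoned that N1 would be the electrophilic end of the azide. It thought that positive charge would be stabilised on C7 and that negative charge would be stabilised on N5. Bonding C3 to N1 and C7 to N5 would pair nucleophile with electrophile. The other pairing would mismatch the orbital coefficients and would give no such stabilisation of charge. The forecaster expected that the substituted carbon at substituted nitrogen path would have the lower barrier, and it guessed how wide the gap would be.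

Energies are given in electronic energy at ωB97M-V/def2-TZVP//B3LYP-D3(BJ)/def2-SVP in the gas phase and a barrier is counted from the separated molecules, unless something else is named. As to the direction of the gap, the blind forecast that the substituted carbon at substituted nitrogen path would have the lower barrier holds: the barrier in electronic energy above the separated molecules at ωB97M-V/def2-TZVP//B3LYP-D3(BJ)/def2-SVP in the gas phase on the substituted carbon at terminal nitrogen path, 23.8 kcal/mol, is higher than that on the substituted carbon at substituted nitrogen path, 16.3 kcal/mol. The blind forecast of 5.0 kcal/mol for the gap by which the substituted carbon at substituted nitrogen path would lie below the other, both barriers taken in electronic energy above the separated molecules at ωB97M-V/def2-TZVP//B3LYP-D3(BJ)/def2-SVP in the gas phase, came out 2.5 kcal/mol too small.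

The next question is where each path stands at its saddle point. The bond orders are of Wiberg's kind, in the IAO basis and the charges are IAO charges, at B3LYP-D3(BJ)/def2-SVP. At both transition states the reacting atoms form a ring of five atoms. One optimised structure has lengths of 2.46 Å for N5-C7 and 2.07 Å for N1-C3 at the transition state of the substituted carbon at substituted nitrogen path. In terms of progress, at the transition state of the substituted carbon at substituted nitrogen path, N5-C7 is less advanced than N1-C3. The rival structure has lengths of 2.12 Å for N5-C3 and 2.18 Å for N1-C7 at the transition state of the substituted carbon at terminal nitrogen path. Here the same question of progress has its own reply: at the transition state of the substituted carbon at terminal nitrogen path, N5-C3 and N1-C7 are about equally far along. As for the position along the path, the transition state is early in both paths.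

Side by side, the barrier in electronic energy above the separated molecules at ωB97M-V/def2-TZVP//B3LYP-D3(BJ)/def2-SVP in the gas phase of the substituted carbon at substituted nitrogen path lies 7.5 kcal/mol below that of the substituted carbon at terminal nitrogen path. The substituted carbon at substituted nitrogen path is favoured over the substituted carbon at terminal nitrogen path, of the paths computed. The barrier in electronic energy above the separated molecules at B3LYP-D3(BJ)/def2-SVP in the gas phase on the substituted carbon at substituted nitrogen path, 7.8 kcal/mol, is lower than that on the substituted carbon at terminal nitrogen path, 15.2 kcal/mol. The products of the two paths come next: the reaction energy in electronic energy between the separate, relaxed molecules of the two sides at ωB97M-V/def2-TZVP//B3LYP-D3(BJ)/def2-SVP in the gas phase on the substituted carbon at terminal nitrogen path, -27.4 kcal/mol, and that on the substituted carbon at substituted nitrogen path, -26.7 kcal/mol, are about the same.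

The azide's two ends remain to be compared at the saddle points. For the unsubstituted end, the charge on N1 at the transition state of the substituted carbon at terminal nitrogen path, -0.15 e, is more negative than that at the transition state of the substituted carbon at substituted nitrogen path, -0.11 e. For the end that bears the sulfonyl group, the charge on N5 at the transition state of the substituted carbon at terminal nitrogen path, -0.46 e, is more positive than that at the transition state of the substituted carbon at substituted nitrogen path, -0.56 e.

Does the charge on N5 go along with the barrier in this pair?

In this pair the lower barrier in electronic energy above the separated molecules at ωB97M-V/def2-TZVP//B3LYP-D3(BJ)/def2-SVP in the gas phase goes with the more negative charge on N5 at the transition state.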